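How high is the barrier of this step between a sulfoxide and a peracid, and how far does the number differ from level to level?

The sulfoxide `C[S@@:9](=O)c1cc(F)cc(F)c1` has S9 bonded to a methyl group, to its oxygen and to a phenyl ring with two fluorine atoms. The peracid `[O:6]=[C:3]([O:4][OH:1])C1CC1` has a cyclopropane ring on the carbonyl carbon C3. That carbon also bears the carbonyl oxygen O6 and the oxygen O4, and O4 is joined to O1, which carries H1. The reaction as drawn is `C[S@@:9](=O)c1cc(F)cc(F)c1.C1CC1[C:3](=[O:6])[O:4][OH:1]>>C[S:9](=O)(c1cc(F)cc(F)c1)=[O:1].C1CC1[C:3]([OH:6])=[O:4]`. Two bonds form, S9-O1 and H1-O6, and two break, O1-O4 and O1-H1. On the acid side, C3-O6 drops to a single bond and O4-C3 rises to a double bond. Sulfur S9 ends with two oxygen atoms, its own and O1, while the cyclopropane ring and the methyl group stay as drawn.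

The step drawn here, read from left to right, is an oxidation of a sulfoxide to a sulfone by a peracid. The barrier is computed for the neutral sulfoxide and the neutral peracid in the gas phase, so it gives no rate, and this step alone does not show how a sulfoxide compares with its sulfide.

The saddle point and the minima on both sides were optimised at B3LYP-D3(BJ)/def2-SVP, and each other level here is a single point on those geometries. Three things are open. What barrier does the geometry's own level assign to this saddle point? What do the other levels assign to it? How far does each of those numbers lie from the first?

Unless something else is named, barriers are counted from the separated molecules and given in electronic energy, in the gas phase, at B3LYP-D3(BJ)/def2-SVP. The saddle point then stands at a 5.7 kcal/mol barrier at B3LYP-D3(BJ)/def2-SVP in the gas phase, in electronic energy, above the separated molecules. With the dispersion term removed, those geometries give an 11.0 kcal/mol barrier at B3LYP/def2-SVP//B3LYP-D3(BJ)/def2-SVP in the gas phase, in electronic energy, above the separated molecules. A second functional, in the same basis set, brings a 9.2 kcal/mol barrier at PBE0-D3(BJ)/def2-SVP//B3LYP-D3(BJ)/def2-SVP in the gas phase, in electronic energy, above the separated molecules. Keeping that functional and changing the basis set brings a 10.8 kcal/mol barrier at PBE0-D3(BJ)/def2-TZVP//B3LYP-D3(BJ)/def2-SVP in the gas phase, in electronic energy, above the separated molecules. A third functional, in that same basis set, gives a 22.0 kcal/mol barrier at M06-2X/def2-TZVP//B3LYP-D3(BJ)/def2-SVP in the gas phase, in electronic energy, above the separated molecules.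

Now the energy between the two sides of the step. The geometry's own level assigns a reaction energy of -52.1 kcal/mol at B3LYP-D3(BJ)/def2-SVP in the gas phase, in electronic energy, between the separate, relaxed molecules of the two sides. With the dispersion term removed, the same geometries give a reaction energy of -51.0 kcal/mol at B3LYP/def2-SVP//B3LYP-D3(BJ)/def2-SVP in the gas phase, in electronic energy, between the separate, relaxed molecules of the two sides. The second functional brings a reaction energy of -56.0 kcal/mol at PBE0-D3(BJ)/def2-SVP//B3LYP-D3(BJ)/def2-SVP in the gas phase, in electronic energy, between the separate, relaxed molecules of the two sides. Its other basis set brings a reaction energy of -70.3 kcal/mol at PBE0-D3(BJ)/def2-TZVP//B3LYP-D3(BJ)/def2-SVP in the gas phase, in electronic energy, between the separate, relaxed molecules of the two sides. The third functional gives a reaction energy of -68.7 kcal/mol at M06-2X/def2-TZVP//B3LYP-D3(BJ)/def2-SVP in the gas phase, in electronic energy, between the separate, relaxed molecules of the two sides.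

What remains is the distance of each barrier from the geometry's own level. Take the dispersion term first: at B3LYP-D3(BJ)/def2-SVP, in electronic energy, the D3(BJ) dispersion term lowers the barrier, counted from the separated molecules, by 5.3 kcal/mol. For the second functional, going from B3LYP-D3(BJ)/def2-SVP to PBE0-D3(BJ)/def2-SVP//B3LYP-D3(BJ)/def2-SVP, in electronic energy in the gas phase, raises the barrier, counted from the separated molecules, by 3.5 kcal/mol. With its other basis set, going from B3LYP-D3(BJ)/def2-SVP to PBE0-D3(BJ)/def2-TZVP//B3LYP-D3(BJ)/def2-SVP, in electronic energy in the gas phase, raises the barrier, counted from the separated molecules, by 5.1 kcal/mol. For the third functional, going from B3LYP-D3(BJ)/def2-SVP to M06-2X/def2-TZVP//B3LYP-D3(BJ)/def2-SVP, in electronic energy in the gas phase, raises the barrier, counted from the separated molecules, by 16.3 kcal/mol. Outside that comparison, ωB97M-V/def2-TZVP, which benchmarks usually find more accurate, gives this step a barrier of 18.5 kcal/mol on the same geometries.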